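Look at what is drawn on the board. You have `CC[c:8]1[cH:2][cH:6][cH:9]o1` and `Cl[c:8]1[cH:2][cH:6][cH:9]o1`, and each meets `N#C/[CH:7]=[CH:1]/C#N`, which carries a cyano group on C7 and another on C1. Both furans hold their group on C8, the ring carbon next to the oxygen. The ethyl member has an ethyl group there, the chloro member a chlorine. So the one change sits on an atom that gains a bond: C8-C7 forms, and C9-C1 forms at the other side of the ring. In the product, C2-C6 rises to a double bond, C7-C1 drops to a single bond, and the group stays on C8.

What does that group do to the barrier? The forecaster reasoned that the furan would supply the filled orbital and the dinitrile the empty one. It expected an ethyl group to raise that filled orbital. It reasoned that a chlorine would pull electron density out of the ring and lower the orbital. The forecaster concluded that the ethyl member would have the lower barrier and also guessed a size for the gap.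

What follows is electronic energy at ωB97M-V/def2-TZVP on geometries from B3LYP-D3(BJ)/def2-SVP in the gas phase wherever nothing else is named, with each barrier counted from the separated molecules. Concerning the ranking of the two members, the blind forecast that the ethyl member would have the lower barrier holds: the barrier in electronic energy above the separated molecules at ωB97M-V/def2-TZVP//B3LYP-D3(BJ)/def2-SVP in the gas phase for the ethyl member, 12.7 kcal/mol, is lower than that for the chloro member, 16.2 kcal/mol. How wide is the gap? The barrier in electronic energy above the separated molecules at ωB97M-V/def2-TZVP//B3LYP-D3(BJ)/def2-SVP in the gas phase of the chloro member lies 3.5 kcal/mol above that of the ethyl member. The blind forecast of 1.5 kcal/mol for the gap by which the ethyl member would lie below the other, both barriers taken in electronic energy above the separated molecules at ωB97M-V/def2-TZVP//B3LYP-D3(BJ)/def2-SVP in the gas phase, came out 2.0 kcal/mol too small, which counts as a hit.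

Now turn to the transition states. The bond to ask about next is C8-C7, on the atom that carries the group. C8-C7 at the transition state of the chloro member, 2.20 Å, is shorter than that bond at the transition state of the ethyl member, 2.25 Å. And at the other side of the ring? C9-C1 at the transition state of the ethyl member, 1.98 Å, is shorter than that bond at the transition state of the chloro member, 2.03 Å. Now read each member on its own: C8-C7 at the transition state of the ethyl member, 2.25 Å, is longer than C9-C1, 1.98 Å, and C9-C1 at the transition state of the chloro member, 2.03 Å, is shorter than C8-C7, 2.20 Å.

The bond orders are of Wiberg's kind, in the IAO basis, at B3LYP-D3(BJ)/def2-SVP. With that in hand, the two members are about the same in the mean share of their change in bond order that the two forming bonds have made and the synchronicity, all at the transition state. The transition state is central in both members.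

Where does the step end? The reaction energy in electronic energy between the separate, relaxed molecules of the two sides at ωB97M-V/def2-TZVP//B3LYP-D3(BJ)/def2-SVP in the gas phase for the chloro member, -15.6 kcal/mol, is higher than that for the ethyl member, -16.8 kcal/mol. One last look at the two barriers: the barrier in electronic energy above the separated molecules at B3LYP-D3(BJ)/def2-SVP in the gas phase for the chloro member, 13.8 kcal/mol, is higher than that for the ethyl member, 10.8 kcal/mol.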